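`COC(=O)c1ccc([C@@H:9]2[CH:5]=[CH:7][CH2:1][S@:4](=O)[O:2]2)cc1`

The bonds to break today are C1-S4 and C9-O2, in this reaction: `COC(=O)c1ccc([C@@H:9]2[CH:5]=[CH:7][CH2:1][S@:4](=O)[O:2]2)cc1>>COC(=O)c1ccc(/[CH:9]=[CH:5]\[CH:7]=[CH2:1])cc1.O=[S:4]=[O:2]`. Walk round the reactant with me. You have a ring of six atoms as drawn: C9, C5, C7, C1, S4 and O2. What sits on these atoms? C9 carries one hydrogen and a benzene ring, and that benzene ring bears the methyl ester group para to C9. C1 is a methylene group. S4 carries a second oxygen, unlabelled and drawn with a double bond. C5 and C7 share the one carbon-carbon double bond of the ring.

Now cut C1-S4 and C9-O2. What do you have left? Two fragments. One holds S4, O2 and the unlabelled oxygen, and it leaves as sulfur dioxide: O2-S4 rises to a double bond. The other holds the four carbons C1, C7, C5 and C9 with the aryl group. How does that chain settle? C1-C7 rises to a double bond, C5-C9 rises to a double bond, and C7-C5 drops to a single bond. That gives you the diene. As drawn, C5-C9 in the product is a cis double bond: the aryl group on C9 and C7 on C5 stand on the same side. C9 and S4 are stereocentres in the reactant as drawn, and neither remains one in the products. The ester group takes no part, since none of its bonds changes.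

All of this belongs to one step: one reactant, one saddle point, two products. At the saddle point the reacting atoms form a ring of six atoms, and the shape is exo. How high is that saddle point? No structure was relaxed in a solvent: each number there rests on single points at the gas-phase geometries and is set against the gas phase; energies are electronic, at B3LYP-D3(BJ)/def2-SVP, the barrier counted from the minimum at the reactant end of the path; 0.5 kcal/mol or less counts as about the same. The calculation gives a barrier of 18.0 kcal/mol in the gas phase. The conductor-like model raises the barrier by 0.3 kcal/mol in acetonitrile and raises it by 0.2 kcal/mol in toluene: both count as about the same as in the gas phase. SMD raises the barrier by 0.5 kcal/mol in acetonitrile and raises it by 0.3 kcal/mol in toluene: both count as about the same as in the gas phase. The conductor-like model and SMD lie within 0.5 kcal/mol of each other in the barrier, for each solvent. Charges are IAO charges. The labelled atoms as drawn are the carbons C1, C5, C7 and C9, the sulfur S4 and the ring oxygen O2; at them C1-S4 and C9-O2 break, C1-C7, C5-C9 and O2-S4 each rise to a double bond, and C7-C5 drops to a single bond. At the transition state the labelled atoms bear about as much charge, signs aside, as at the reactant end of the path. In every 100 steps computed alike whose labelled atoms bear about as much charge, signs aside, at the transition state, acetonitrile in the conductor-like model lowers the barrier in 46, raises it in 18 and leaves it about the same in 36: this step belongs to the 36 with about the same barrier; in SMD acetonitrile leaves this step's barrier about the same.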